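In `COC(=O)[C:2](C)=[N+:8]=[N-:6].CN(C)[C:9]#[N:3]>>COC(=O)[C@@:2]1(C)[N:8]=[N:6][N:3]=[C:9]1N(C)C`, two new bonds have to be made, C2-C9 and N6-N3. Nothing has to break outright. C2-N8 drops to a single bond, C9-N3 drops to a double bond, and the product carries a five-membered ring. The step drawn here, read from left to right, is a 1,3-dipolar cycloaddition of a diazo compound to a cyano group. Partner A is `COC(=O)[C:2](C)=[N+:8]=[N-:6]`, which bears C2, N6 and N8, and partner B is `CN(C)[C:9]#[N:3]`, which bears N3 and C9.

Now look at what sits on the reacting atoms. C2 carries a methyl group and the ester group, C9 carries the dimethylamino group, and N6 and N3 carry no substituents. That leaves a short list of questions. How far apart are C2 and C9, and N6 and N3, at the transition state? Has one new bond come further than the other? Which partner hands electrons to the other? What does it cost to bend each partner into shape? And how high is the climb, and where does the step end?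

Start with the distances. The calculation finds C2-C9 at 2.11 Å and N6-N3 at 2.12 Å at the transition state, and that structure carries a single imaginary frequency of 419i cm-1. For scale, the finished ring has C2-C9 at 1.52 Å at the product end of the path and N6-N3 at 1.39 Å.

Distances alone leave open how much bonding is there. By bond order is meant the Wiberg bond order in the IAO basis, by charge the IAO charge, at B3LYP-D3(BJ)/def2-SVP. On that count, the bond order of C2-C9 at the transition state, 0.39, and that of N6-N3, 0.34, are about the same. Over the whole journey, C2-C9 has made 40% of its change in bond order at the transition state, and N6-N3 has made 30% of its change in bond order. The bonds already present in the partners stand at a bond order of 1.13 for C2-N8, a bond order of 2.32 for C9-N3 and a bond order of 2.35 for N8-N6. Where does that put the structure on the path? The two forming bonds have made 35% of their change in bond order on average, and this is an early transition state. Along the path the bonds change in one stage.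

Next, the electrons. Partner A has given up 0.14 e of charge at the transition state, and partner B has taken up 0.14 e of charge at the transition state. The orbitals of the separate partners are worth a look as well: the gap from the HOMO of partner A to the LUMO of partner B at B3LYP-D3(BJ)/def2-SVP, 7.4 eV, is larger than the gap from the HOMO of partner B to the LUMO of partner A at B3LYP-D3(BJ)/def2-SVP, 4.8 eV.

Now the energies. Unless something else is named, an energy here is a free energy (harmonic, 1 M) at ωB97M-V/def2-TZVP on geometries from B3LYP-D3(BJ)/def2-SVP in the gas phase and a barrier is counted from the complex of the two partners. Start with the price of bending the two molecules: the electronic distortion energy of partner A at B3LYP-D3(BJ)/def2-SVP in the gas phase, 25.5 kcal/mol, is larger than that of partner B, 18.0 kcal/mol. The 25.5 kcal/mol of electronic energy to distort partner A, the 18.0 kcal/mol of electronic energy to distort partner B and the electronic interaction energy of -21.8 kcal/mol between them add up to the barrier of 21.7 kcal/mol in electronic energy above the separated molecules at B3LYP-D3(BJ)/def2-SVP in the gas phase.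

The number I look at as a synthetic chemist is the climb, and the calculation gives a barrier that comes to 35.4 kcal/mol above the complex of the two partners, in free energy (harmonic, 1 M) at ωB97M-V/def2-TZVP//B3LYP-D3(BJ)/def2-SVP in the gas phase. Where the step ends is the last thing to ask, and the path closes with a -6.8 kcal/mol reaction energy between the minima at the two ends of the path, in free energy (harmonic, 1 M) at ωB97M-V/def2-TZVP//B3LYP-D3(BJ)/def2-SVP in the gas phase.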